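`C[C@@H:2]1[N:3]=[N:9][CH2:7][CH:1]=[C:8]1C1CC1`

Take C2-N3 and C7-N9, the two bonds that have to be broken, and ask what has to be made: read it off the reaction as drawn, `C[C@@H:2]1[N:3]=[N:9][CH2:7][CH:1]=[C:8]1C1CC1>>C/[CH:2]=[C:8](/C1CC1)[CH:1]=[CH2:7].[N:3]#[N:9]`. The step drawn here, read from left to right, is a retro-Diels-Alder loss of dinitrogen from a 3,6-dihydropyridazine to a diene. What is the reactant? It is a six-membered ring running C2, N3, N9, C7, C1, C8 and back to C2, with two double bonds drawn in it, N9-N3 and C8-C1. What sits at the reacting atoms? C2 is a stereocentre bearing a methyl group and one hydrogen, C7 is a methylene carbon, C1 bears one hydrogen, and C8 bears the cyclopropyl group. N3 and N9 carry no substituent at all. You will find no bond drawn between atoms that start apart, and what you make lies in the bonds already there. On the carbon side, C2-C8 rises to a double bond, C1-C7 rises to a double bond, and C8-C1 drops to a single bond. The new molecule is an open-chain diene: C2 now bears its methyl group at one end, and C7 is a terminal methylene at the other. And the nitrogen side? N9-N3 rises to a triple bond, and N3 and N9 depart as dinitrogen, a second molecule. In this class one molecule passes through the saddle point; its barriers here are measured from the reactant at its lowest located minimum, at B3LYP-D3(BJ)/def2-SVP, on that level's own geometries and harmonic frequencies, the gas ideal at 1 atm, 298.15 K. To the electronic barrier are added the changes in zero-point energy and thermal enthalpy and the entropy term, which is minus the temperature times the change in entropy. In free energy the barrier of this step reads 11.8 kcal/mol, in electronic energy 14.1 kcal/mol: they differ by the correction, -2.3 kcal/mol. Taken alone the entropy term amounts to -0.6 kcal/mol; with one molecule, translation is kept and rotation nearly so, and what changes is vibration. Among 337 steps of this class the correction runs from -2.3 kcal/mol to -1.3 kcal/mol in four cases of five, with -1.9 kcal/mol as its median; the step told here lies at the lower end of that range. The rule to carry over: electronic barrier less 1.9 kcal/mol gives the barrier in free energy, within 0.6 kcal/mol for at least four in five counted steps. Tried on this step: 14.1 kcal/mol with 1.9 kcal/mol taken off comes to 12.2 kcal/mol; the calculation gives 11.8 kcal/mol: 0.4 kcal/mol off, inside the margin.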